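A: Start from the drawing, `C[C@@:5](N)([CH2:4]O)[CH2:1][O:3]N`. C5 is a quaternary carbon bearing a methyl group, an amino group, the hydroxymethyl carbon C4 and the methylene C1. C1 carries O3, and O3 carries an amino group of its own.

B: And the product?

A: `C[C@:5](N)([O:3]N)[CH2:1][CH2:4]O`. C4 has gone over to C1 and O3 has gone over to C5. Two bonds break, namely C5-C4 and C1-O3. Two bonds form, namely C1-C4 and C5-O3. The bond that joins C5 and C1 stays as drawn, and the two groups swap places across it.

B: Then the reacting atoms C5, C4, C1 and O3 make a ring of four at the transition state. What would one expect from that alone?

A: The forecaster reasoned that a swap of two groups through a four-membered array should cost a great deal of energy. It thought that the amino group on C5 would ease the climb somewhat, and it committed to a figure on those grounds.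

B: And the timing?

A: The forecaster argued that C5 could tolerate positive character through the lone pair of its amino nitrogen. It therefore expected C5-C4 to loosen ahead of the rest. The forecaster pictured the departing electron pair swinging toward C1 and pushing O3 out. It expected O3 to close onto C5 only at the end.

B: Position of the transition state? Number of stages?

A: The forecaster judged that the bonds made should be about as strong as the bonds lost, and that the two ends of the path should lie close in energy. From that it inferred a central transition state. It also expected one continuous passage in spite of the uneven timing.

B: Then let us walk the path. Conventions please.

A: Two of them: energies are given in electronic energy at B3LYP-D3(BJ)/def2-SVP in the gas phase, unless something else is named, and a barrier is counted from the minimum at the reactant end of the path. Also, the bond orders are of Wiberg's kind, in the IAO basis.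

B: Where do the four atoms stand near the start of the bond changes?

A: Look at the link from the quaternary carbon to the hydroxymethyl carbon beside the three other contacts: at 3% of the stretch of the path in which the bonds change the electronic energy at B3LYP-D3(BJ)/def2-SVP in the gas phase is 32.2 kcal/mol above the minimum at the reactant end of the path, with C1-C4 at 2.48 Å (bond order 0.02), C5-O3 at 2.52 Å (0.03), C5-C4 at 1.95 Å (0.77), C1-O3 at 1.43 Å (0.93).

B: Next I would watch the oxygen, which has to let go of one carbon and find the other. Where is the top?

A: In the calculation, the transition state lies at 36% of the stretch of the path in which the bonds change. All four contacts can be compared there: at 36% of the stretch of the path in which the bonds change the electronic energy at B3LYP-D3(BJ)/def2-SVP in the gas phase is 80.0 kcal/mol above the minimum at the reactant end of the path, with C1-C4 at 2.09 Å (bond order 0.41), C5-O3 at 2.45 Å (0.07), C5-C4 at 2.33 Å (0.21), C1-O3 at 1.97 Å (0.33).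

B: Which of the two bonds at C5 moves ahead of the other?

A: On the sequence at C5: the blind forecast that C5-C4 would change before C5-O3 along the path holds: along the path C5-C4 changes before C5-O3.

B: How does that placement of the top count?

A: The forecast that the transition state would be central holds: judged by how far the bond changes have come, the transition state is central.

B: Is there any second stage on the way to the product?

A: As for the profile as a whole, the forecast that the path would run in one stage holds: the path has a single stage.

B: That leaves the height.

A: The path itself has a barrier in electronic energy above the minimum at the reactant end of the path at B3LYP-D3(BJ)/def2-SVP in the gas phase that comes to 80.0 kcal/mol. A single-point evaluation on the same geometries yields a barrier in electronic energy above the minimum at the reactant end of the path at ωB97M-V/def2-TZVP//B3LYP-D3(BJ)/def2-SVP in the gas phase that comes to 86.8 kcal/mol.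

B: And against the figure committed to beforehand?

A: Regarding the height, the blind forecast of 52.0 kcal/mol for the barrier in electronic energy above the minimum at the reactant end of the path at B3LYP-D3(BJ)/def2-SVP in the gas phase came out 28.0 kcal/mol too low.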